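Let us begin with what is on the board. The azide `CC[N:4]=[N+:1]=[N-:3]` has an ethyl group on N4, then N1 in the middle of the chain, and N3 bare at the end. The alkyne `[CH:6]#[C:2]COC(=O)OC` has its triple bond between C2 and C6: C6 holds a hydrogen, and C2 holds a methylene that leads through an oxygen to the methyl carbonate. So each partner has one substituted end and one bare end, and two pairings exist.

We draw them both. One is `CC[N:4]=[N+:1]=[N-:3].COC(=O)OC[C:2]#[CH:6]>>CC[n:4]1[n:1][n:3][cH:6][c:2]1COC(=O)OC`: N4-C2 forms, N3-C6 forms, and the ring closes to `CCn1nncc1COC(=O)OC`. We call this one substituted carbon at substituted nitrogen. The other is `CC[N:4]=[N+:1]=[N-:3].COC(=O)OC[C:2]#[CH:6]>>CC[n:4]1[n:1][n:3][c:2](COC(=O)OC)[cH:6]1`: N4-C6 forms, N3-C2 forms, and the ring closes to `CCn1cc(COC(=O)OC)nn1`. That one is substituted carbon at terminal nitrogen. Each path makes two new bonds, and both products have a five-membered ring as drawn.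

Before any number, what would one expect from these structures? The forecaster reasoned that neither partner would have much polarity and that small effects would decide between the paths. The forecaster thought that the oxygen of the arm would pull mildly on C2 and nudge N3 toward that carbon. The forecaster argued that keeping the arm away from the ethyl group would favour the path with C2 at N3. It reasoned that orbital matching would pair N3 with C6 and favour the other path. The forecaster judged that these influences would be small and opposed, and that the two barriers should lie very close together.

The setting, unless another is named: electronic energy, ωB97M-V/def2-TZVP//B3LYP-D3(BJ)/def2-SVP, the gas phase, with a barrier measured from the separated molecules. On the two barriers: the blind forecast that the two barriers would come out about the same holds: the barrier in electronic energy above the separated molecules at ωB97M-V/def2-TZVP//B3LYP-D3(BJ)/def2-SVP in the gas phase on the substituted carbon at terminal nitrogen path, 17.0 kcal/mol, and that on the substituted carbon at substituted nitrogen path, 16.9 kcal/mol, are about the same.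

Now we walk up each path, and for that the charges are IAO charges and the bond orders are of Wiberg's kind, in the IAO basis, at B3LYP-D3(BJ)/def2-SVP. How far has each path come at its saddle point? The transition state is early in both paths. On the path that joins C2 to N4, N4-C2 has covered 22% of the way to its product bond order at the transition state of the substituted carbon at substituted nitrogen path, and N3-C6 has covered 23% of the way to its product bond order. At the transition state of the substituted carbon at substituted nitrogen path, N3-C6 and N4-C2 are about equally far along. Turning to the path that joins C2 to N3, N4-C6 has covered 23% of the way to its product bond order at the transition state of the substituted carbon at terminal nitrogen path, and N3-C2 has covered 20% of the way to its product bond order. N4-C6 and N3-C2 are about equally far along at the transition state of the substituted carbon at terminal nitrogen path.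

Now we set the two barriers side by side. The barrier in electronic energy above the separated molecules at ωB97M-V/def2-TZVP//B3LYP-D3(BJ)/def2-SVP in the gas phase of the substituted carbon at substituted nitrogen path and that of the substituted carbon at terminal nitrogen path lie 0.1 kcal/mol apart, which counts as about the same. The substituted carbon at substituted nitrogen path and the substituted carbon at terminal nitrogen path lie too close to name a winner.

What do the two alkyne carbons look like at the saddle points? The path that joins C2 to N4 has C2 with a charge of -0.04 e at the transition state of the substituted carbon at substituted nitrogen path, beside C6 with a charge of -0.21 e. The path that joins C2 to N3 has C2 with a charge of -0.06 e at the transition state of the substituted carbon at terminal nitrogen path, beside C6 with a charge of -0.19 e. On the azide side, the two paths are about the same in the charge on N4 and the charge on N3, all at the transition state.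

We move to the two rings at the end of the board. For the products, the reaction energy in electronic energy between the separate, relaxed molecules of the two sides at ωB97M-V/def2-TZVP//B3LYP-D3(BJ)/def2-SVP in the gas phase on the substituted carbon at terminal nitrogen path, -79.7 kcal/mol, is lower than that on the substituted carbon at substituted nitrogen path, -78.2 kcal/mol. The board also has room for one final pair of barriers: the barrier in electronic energy above the separated molecules at B3LYP-D3(BJ)/def2-SVP in the gas phase on the substituted carbon at terminal nitrogen path, 11.6 kcal/mol, and that on the substituted carbon at substituted nitrogen path, 10.8 kcal/mol, are about the same.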